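`[CH:9]#[N+:8][NH-:7].CCOC(=O)[CH:2]=[C:1](C)C`

C2 carries the ester group and one hydrogen, and C1 carries two methyl groups. Here is the step as drawn: `[CH:9]#[N+:8][NH-:7].CCOC(=O)[CH:2]=[C:1](C)C>>CCOC(=O)[C@H:2]1[NH:7][N:8]=[CH:9][C:1]1(C)C`. In the other partner, C9 is the end carbon with one hydrogen. N8 in the middle bears the positive charge, and N7 at the far end bears one hydrogen and the negative charge. I pair the ends. C9-C1 forms and N7-C2 forms, and these two new bonds close a ring of five atoms. C1-C2 drops to a single bond, and N8-C9 drops from a triple to a double bond.

As drawn, from left to right, this step is a 1,3-dipolar cycloaddition of a nitrile imine to an alkene.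

From the structures alone, the forecaster reasoned that the ester group would lower the alkene's empty orbital. That should bring the barrier below that of a plain alkene. The forecaster expected the two methyl groups on C1 to work against this when C9 came in. For the overall energy, the forecaster reasoned that two strong sigma bonds would replace a carbon-carbon pi bond and the weakly bound pi system of the dipole. It expected the new quaternary carbon to take some of that energy back.

Now I fix my ground: the level is ωB97M-V/def2-TZVP//B3LYP-D3(BJ)/def2-SVP in the gas phase, the energies are given in electronic energy and a barrier is counted from the separated molecules, unless something else is named. For the saddle point, the calculation finds a barrier that comes to 8.4 kcal/mol in electronic energy above the separated molecules at ωB97M-V/def2-TZVP//B3LYP-D3(BJ)/def2-SVP in the gas phase. The blind forecast of 13.0 kcal/mol for the barrier in electronic energy above the separated molecules at ωB97M-V/def2-TZVP//B3LYP-D3(BJ)/def2-SVP in the gas phase came out 4.6 kcal/mol too high.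

I go on to the other kinds of energy. Zero-point energy is the vibrational energy that a molecule keeps even at absolute zero. With that term I get a barrier that comes to 9.8 kcal/mol in electronic energy with zero-point energy above the separated molecules at ωB97M-V/def2-TZVP//B3LYP-D3(BJ)/def2-SVP in the gas phase. Enthalpy comes next, and I reach a barrier that comes to 9.1 kcal/mol in enthalpy above the separated molecules at ωB97M-V/def2-TZVP//B3LYP-D3(BJ)/def2-SVP in the gas phase. Then free energy, where I arrive at a barrier that comes to 22.0 kcal/mol in free energy (harmonic, 1 atm) above the separated molecules at ωB97M-V/def2-TZVP//B3LYP-D3(BJ)/def2-SVP in the gas phase. Going from electronic energy to free energy (harmonic, 1 atm) at B3LYP-D3(BJ)/def2-SVP in the gas phase raises the barrier, counted from the separated molecules, by 13.6 kcal/mol. The low modes get their own treatment, and I land on a barrier that comes to 22.3 kcal/mol in free energy (low modes after Grimme, 1 atm) above the separated molecules at ωB97M-V/def2-TZVP//B3LYP-D3(BJ)/def2-SVP in the gas phase. The standard state is my last switch. With harmonic modes I have a barrier that comes to 20.1 kcal/mol in free energy (harmonic, 1 M) above the separated molecules at ωB97M-V/def2-TZVP//B3LYP-D3(BJ)/def2-SVP in the gas phase. With the low modes treated I have a barrier that comes to 20.4 kcal/mol in free energy (low modes after Grimme, 1 M) above the separated molecules at ωB97M-V/def2-TZVP//B3LYP-D3(BJ)/def2-SVP in the gas phase.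

So far I have counted from the separated molecules. The complex of the two partners is the other zero. Counted from the complex of the two partners the barrier in electronic energy at B3LYP-D3(BJ)/def2-SVP in the gas phase is 8.6 kcal/mol higher than counted from the separated molecules. Keep basis-set superposition in mind: with a double-zeta basis, partners that sit close use each other's basis functions, so the complex and the saddle point both come out a few kcal/mol too low relative to the separated molecules. I now take the complex as my zero. From it I find a barrier that comes to 14.4 kcal/mol in electronic energy above the complex of the two partners at ωB97M-V/def2-TZVP//B3LYP-D3(BJ)/def2-SVP in the gas phase. For free energy I find a barrier that comes to 17.3 kcal/mol in free energy (harmonic, 1 atm) above the complex of the two partners at ωB97M-V/def2-TZVP//B3LYP-D3(BJ)/def2-SVP in the gas phase.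

Now I follow the step to its end, the ring `CCOC(=O)[C@H]1NN=CC1(C)C`. The step has a reaction energy of -64.3 kcal/mol in electronic energy between the separate, relaxed molecules of the two sides at ωB97M-V/def2-TZVP//B3LYP-D3(BJ)/def2-SVP in the gas phase. The blind forecast of -48.0 kcal/mol for the reaction energy in electronic energy between the separate, relaxed molecules of the two sides at ωB97M-V/def2-TZVP//B3LYP-D3(BJ)/def2-SVP in the gas phase came out 16.3 kcal/mol too high. It has a reaction energy of -58.4 kcal/mol in electronic energy between the minima at the two ends of the path at ωB97M-V/def2-TZVP//B3LYP-D3(BJ)/def2-SVP in the gas phase. It also has a reaction energy of -48.8 kcal/mol in electronic energy between the minima at the two ends of the path at B3LYP-D3(BJ)/def2-SVP in the gas phase.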